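`C/[N:5]=[N+:7](\C)[N-:6]C1CC1.[CH:8]#[CH:1]`

N5-C8 and N6-C1 are the two bonds that have to be made in `C/[N:5]=[N+:7](\C)[N-:6]C1CC1.[CH:8]#[CH:1]>>C[N:5]1[N:7](C)[N:6](C2CC2)[CH:1]=[CH:8]1`, the reaction of the cyclopropyl member. N5 bonds to C8 and N6 to C1, and the atoms N5, N7, N6, C1 and C8 end up in one ring, the one drawn in `C[N:5]1[CH:8]=[CH:1][N:6](C2CC2)[N:7]1C`. N5-N7 drops to a single bond in the same step, and C8-C1, triple in `C#C`, is drawn double in the product.

The comparison reaction uses the same `[CH:8]#[CH:1]` with `C/[N:5]=[N+:7](\C)[N-:6]C(=O)C(F)(F)F`, the trifluoroacetyl member, in place of `C/[N:5]=[N+:7](\C)[N-:6]C1CC1`. The two reactants differ in one group only, the substituent on N6. The methyl groups on N5 and N7 stay as they are. N6 gains a bond in the reaction, and the change therefore stands on a reacting atom itself. N6 is bonded to N7, and N7 to N5, and the other new bond starts at N5. Two questions are open. What does the exchange of the group do to the barrier? And at the transition state, does the exchange touch N6-C1 alone, or does N5-C8 at the other end of the reactant respond as well?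

The level is ωB97M-V/def2-TZVP//B3LYP-D3(BJ)/def2-SVP in the gas phase and the energies are given in electronic energy, unless something else is named; a barrier is counted from the separated molecules. Across the pair, going from the trifluoroacetyl member to the cyclopropyl member raises the barrier in electronic energy above the separated molecules at ωB97M-V/def2-TZVP//B3LYP-D3(BJ)/def2-SVP in the gas phase by 3.7 kcal/mol, from 12.3 kcal/mol to 16.0 kcal/mol.

The bond to ask about at the transition state is N6-C1, at the atom that carries the change, and then N5-C8. The bond orders are of Wiberg's kind, in the IAO basis, at B3LYP-D3(BJ)/def2-SVP. The transition state is early in both members. Start with the lengths where N6 carries the cyclopropyl ring: N5-C8 at the transition state of the cyclopropyl member, 2.08 Å, is shorter than N6-C1, 2.21 Å. With the trifluoroacetyl group on N6, N6-C1 at the transition state of the trifluoroacetyl member, 2.19 Å, is longer than N5-C8, 2.09 Å. Which of the two new bonds has come further in each member? N5-C8 and N6-C1 are about equally far along at the transition state of the cyclopropyl member, and at the transition state of the trifluoroacetyl member, N5-C8 and N6-C1 are about equally far along. Set side by side, the two members are about the same in the N5-C8 distance, the N6-C1 distance, the mean share of their change in bond order that the two forming bonds have made and the synchronicity, all at the transition state.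

The step ends in `CN1C=CN(C2CC2)N1C` for the cyclopropyl member and in `CN1C=CN(C(=O)C(F)(F)F)N1C` for the trifluoroacetyl member. Placed against each other, the reaction energy in electronic energy between the separate, relaxed molecules of the two sides at ωB97M-V/def2-TZVP//B3LYP-D3(BJ)/def2-SVP in the gas phase for the cyclopropyl member, -56.5 kcal/mol, is higher than that for the trifluoroacetyl member, -61.0 kcal/mol. One further pair of barriers stands beside the first: the barrier in electronic energy above the separated molecules at B3LYP-D3(BJ)/def2-SVP in the gas phase for the trifluoroacetyl member, 6.5 kcal/mol, is lower than that for the cyclopropyl member, 11.8 kcal/mol.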